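Which bonds have to be made and broken in `C[Se@@:4](=[O:6])[C@H:9]1CCC[CH2:1]1>>C[Se:4][OH:6].C1C[CH:9]=[CH:1]C1`? H1-O6 forms, H1-C1 breaks, C9-Se4 breaks, and C1-C9 rises to a double bond. The step drawn here, read from left to right, is a selenoxide syn elimination.

What is the reactant, then? You have `C[Se@@](=O)C1CCCC1`, with a selenium atom, Se4, that bears three groups: a methyl group, the oxygen O6 and the ring carbon C9. O6 is drawn with a double bond to Se4, and it carries no hydrogen. The ring is a cyclopentane ring of five carbons, with every ring bond drawn single.

Where do the reacting atoms sit in that ring? C9 and C1 are direct neighbours. C9 carries Se4 and one hydrogen. C1 carries two hydrogens, and you will see that one of them is named H1. The other three ring carbons are methylene groups with no labels, and none of their bonds stands among the changes. The methyl group on Se4 has no label either, and it stays on selenium from left to right.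

Now look at how the changes are placed. The two bonds that break, C9-Se4 and H1-C1, lie on neighbouring ring carbons, and the bond that forms, H1-O6, links the hydrogen from C1 to the oxygen on selenium.

What comes out on the right? There are two molecules. In `C[Se:4][OH:6]`, Se4 bears the methyl group and a single bond to O6, and O6 bears the former H1 as a hydroxyl group. In `[CH:1]1=[CH:9]CCC1`, cyclopentene, the ring is intact, with a new double bond between C1 and C9, and each of these two carbons now bears one hydrogen.

Gas phase, electronic energies, barriers from the reactant at its lowest located minimum; the geometries come from B3LYP-D3(BJ)/def2-SVP. The barrier of this step: 16.9 kcal/mol at B3LYP-D3(BJ)/def2-SVP; 24.5 kcal/mol at ωB97M-V/def2-TZVP; the move, +7.6 kcal/mol. Of its class 57 steps are computed alike: for them that move has a median of +7.7 kcal/mol, and eight of ten lie between +6.2 kcal/mol and +8.8 kcal/mol: this step lies inside that span. What to allow for on a next step of this class computed alike: 1.5 kcal/mol around the barrier at B3LYP-D3(BJ)/def2-SVP with the class's median added, as in eight of ten or more of these steps. For this step the sum is 24.6 kcal/mol and the barrier at ωB97M-V/def2-TZVP 24.5 kcal/mol: 0.1 kcal/mol apart, within the allowance; without the median added the miss is 7.6 kcal/mol; this step is one of the 57 steps counted.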